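What happens to this bicyclic compound when it loses dinitrogen, and what barrier belongs to that step?

In `C[C@H]1[C@H](S(C)(=O)=O)[C@:7]2(C)[N:6]=[CH:3][C@H:8]1[N:9]=[N:2]2>>C[C@H]1[C@H](S(C)(=O)=O)[C:7](C)=[N:6][CH:3]=[CH:8]1.[N:9]#[N:2]`, the bridgehead carbon C7 bears a methyl group and the bridgehead carbon C8 bears a hydrogen; the ring carbon next to C7 carries a methylsulfonyl group, and the ring carbon next to C8 carries a methyl group.

The step drawn here, read from left to right, is a retro-Diels-Alder loss of dinitrogen from the bicyclic adduct of an azine and an alkene.

Those two substituted ring carbons form one of three two-atom bridges between C7 and C8. In the second bridge, N6 sits on C7 and C3 on C8, with a double bond between N6 and C3. In the third, N2 sits on C7 and N9 on C8, with a double bond between N2 and N9. C7-N2 breaks and N9-C8 breaks, and N2 and N9 leave as dinitrogen, whose N2-N9 bond is a triple bond. The other product has a single six-membered ring that contains one nitrogen. In that ring, C7-N6 rises to a double bond, with the methyl group on C7; C8-C3 rises to a double bond, with one hydrogen on each carbon; and C3-N6 drops to a single bond.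

Gas phase, electronic energies, barriers from the reactant at its lowest located minimum; the geometries come from B3LYP-D3(BJ)/def2-SVP. At B3LYP-D3(BJ)/def2-SVP this step's barrier is 6.1 kcal/mol, at B3LYP-D3(BJ)/def2-TZVP 4.8 kcal/mol: a move by -1.3 kcal/mol. Among the 376 steps of its class computed alike the median move is -1.3 kcal/mol; between -1.5 kcal/mol and -1.1 kcal/mol lie eight of ten: this step lies inside that span. For a next step computed alike expect the barrier at B3LYP-D3(BJ)/def2-TZVP within 0.2 kcal/mol of its barrier at B3LYP-D3(BJ)/def2-SVP plus the class's median: the sum lay that near in eight of ten or more of the steps counted. Left as it stands, this step's 6.1 kcal/mol at B3LYP-D3(BJ)/def2-SVP lies 1.3 kcal/mol from its barrier at B3LYP-D3(BJ)/def2-TZVP; adding the median gives 4.8 kcal/mol and leaves 0.0 kcal/mol: within the allowance. This step is itself among the 376 steps counted.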